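The bonds to be made and broken all stand in this reaction: `COC(OC)[C:5]1=[CH:8][CH2:6][CH:7]=[CH:10][CH2:4]1>>COC(OC)[c:5]1[cH:8][cH:6][cH:7][cH:10][cH:4]1.[H][H]`. As drawn, from left to right, this step is a loss of dihydrogen from a cyclohexa-1,4-diene to an arene. One bond forms, H6-H4, and two bonds break, H6-C6 and C4-H4. The reactant is the only molecule on the left, and no atom on either side carries a formal charge. Its core is a six-membered ring of carbon atoms, which reads round as C5, C8, C6, C7, C10, C4 and back to C5. The two double bonds of the ring are C8-C5 and C10-C7. C6 and C4 are the two saturated ring carbons, and the path from one to the other runs through C8 and C5 one way and through C7 and C10 the other way. Each of these two carbons bears two hydrogens: C6 has H6 and a partner, and C4 has H4 and a partner. H6 and H4 start on different carbons, and the new bond joins them directly. C8, C7 and C10 bear one hydrogen each. C5 bears none; it holds the one substituent, a dimethoxymethyl group, whose central carbon carries two methoxy groups and one hydrogen. C4 is bonded to C5, and C6 is bonded to C8 and C7. The ring bonds C6-C8, C6-C7, C5-C4 and C4-C10 are single as drawn and gain double-bond character. What is new on the right is free dihydrogen and a benzene ring, with every ring bond drawn alike, C8-C5 and C10-C7 included; C6 and C4 now bear one hydrogen each, and C5 still holds the dimethoxymethyl group. Electronic energies in the gas phase, barriers from the reactant at its lowest located minimum; both levels on geometries from B3LYP-D3(BJ)/def2-SVP. The barrier of this step: 50.7 kcal/mol at M06-2X/def2-TZVP; 49.9 kcal/mol at ωB97M-V/def2-TZVP; the move, -0.8 kcal/mol. Of its class 73 steps are computed alike: for them that move has a median of -0.7 kcal/mol, and eight of ten lie between -0.9 kcal/mol and -0.4 kcal/mol: this step lies inside that span. A next step of this class computed alike: its barrier at M06-2X/def2-TZVP plus the class's median, give or take 0.3 kcal/mol, is what to expect at ωB97M-V/def2-TZVP: it held in eight of ten or more of these steps. Tried on this step: 50.0 kcal/mol expected, 49.9 kcal/mol found at ωB97M-V/def2-TZVP: off by 0.1 kcal/mol, inside the allowance.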